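`Br[C:2]([CH:1]=[CH2:6])=[CH2:5].C[C:9](C1CC1)=[S:8]`

What happens to the barrier of this ring closure when the group on C9 is cyclopropyl in one reaction and methoxymethyl in the other?

C6-C9 and C5-S8 are the two bonds to begin with, and the cyclopropyl reaction as drawn is `Br[C:2]([CH:1]=[CH2:6])=[CH2:5].C[C:9](C1CC1)=[S:8]>>C[C@:9]1(C2CC2)[CH2:6][CH:1]=[C:2](Br)[CH2:5][S:8]1`. Both of these bonds form, and a six-membered ring closes through S8, C5, C2, C1, C6 and C9. The drawing also shows C9-S8 dropping to a single bond, C6-C1 and C2-C5 dropping to single bonds, and C1-C2 rising to a double bond.

Both reactions use the diene `[CH2:6]=[CH:1][C:2](=[CH2:5])Br`, with the bromine on C2. In the cyclopropyl member the second reactant is `C[C:9](=[S:8])C1CC1`, and in the methoxymethyl member it is `COC[C:9](C)=[S:8]`. C9 bears a methyl group in each, and the one change is its other group. That change sits directly on C9, an atom that gains a bond.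

Three questions are now open. What does the change do to the barrier? How far has each new bond come at the transition state? And where does each reaction end?

Let us take the energies in that order. Unless the sentence names something else, read every energy as electronic energy at ωB97M-V/def2-TZVP on geometries from B3LYP-D3(BJ)/def2-SVP in the gas phase and every barrier as measured from the separated molecules. In the calculation, from the methoxymethyl member to the cyclopropyl member the barrier in electronic energy above the separated molecules at ωB97M-V/def2-TZVP//B3LYP-D3(BJ)/def2-SVP in the gas phase goes up by 3.9 kcal/mol, from 11.4 kcal/mol to 15.3 kcal/mol.

Now look at each transition state in turn. In the cyclopropyl member the reacting atoms form a ring of six atoms, and the shape is endo, with cyclopropyl as the reference group. In the methoxymethyl member the reacting atoms form a ring of six atoms, and the shape is endo, with methoxymethyl as the reference group.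

The group stands on C9. The bond to ask about is C6-C9, and then C5-S8. By bond order is meant the Wiberg bond order in the IAO basis, at B3LYP-D3(BJ)/def2-SVP. How far has C6-C9 come in each member, set against C5-S8? The optimised structures answer plainly: at the transition state of the cyclopropyl member, C5-S8 and C6-C9 are about equally far along, and at the transition state of the methoxymethyl member, C6-C9 and C5-S8 are about equally far along.

Where do these structures stand on the path? The transition state is early in both members. Across the pair, the two members are about the same in the mean share of their change in bond order that the two forming bonds have made, the share of its change in bond order that C6-C9 has made, the share of its change in bond order that C5-S8 has made and the synchronicity, all at the transition state.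

Now go to the end of the step, with the ring closed. There, the reaction energy in electronic energy between the separate, relaxed molecules of the two sides at ωB97M-V/def2-TZVP//B3LYP-D3(BJ)/def2-SVP in the gas phase for the cyclopropyl member, -36.7 kcal/mol, is higher than that for the methoxymethyl member, -43.8 kcal/mol.

Finally, back at the barrier, the barrier in electronic energy above the separated molecules at B3LYP-D3(BJ)/def2-SVP in the gas phase for the methoxymethyl member, 4.6 kcal/mol, is lower than that for the cyclopropyl member, 8.7 kcal/mol.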